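The question: for `C1[N:7](CCCC(=O)O)Cc2c(-c3noc(n3)-c3ccc(OC(C)C)c(c3)C#N)cccc12.O=C(NC)[CH2:6][Cl:1]>>CNC(=O)[CH2:6][N@@+:7]1(CCCC(=O)O)Cc2cccc(-c3noc(-c4ccc(OC(C)C)c(C#N)c4)n3)c2C1.[Cl-:1]`, how high does the barrier lie, and how long are N7-C6 and C6-Cl1 in the transition structure?

The forecaster could see the structures, the two bonds that change, the level and the medium; it could see no number of the calculation. In the substrate, N7 is a tertiary amine nitrogen in a five-membered ring fused to a benzene ring, and it carries a chain that ends in a carboxylic acid. The rest of the substrate, with its cyano and isopropoxy groups, holds no changing bond. In the chloroacetamide, C6 is a methylene carbon between the amide carbonyl and Cl1. In the product, N7 bears a positive charge and four carbon substituents, and Cl1 is a chloride ion. N7-C6 forms and C6-Cl1 breaks.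

As drawn, the step is an SN2 attack on an alkyl halide by a tertiary amine.

The forecaster reasoned that two neutral molecules would become a charge-separated ion pair, and that this would make the step hard. It argued that the amide carbonyl would activate C6 and that N7 would be a fairly basic amine. It thought that the amide hydrogen and the acid arm on N7 might lean toward the departing chloride and ease the step. It judged that the electrostatic contact within the ion pair would help as well. The forecaster argued that bringing two molecules together would add a free-energy cost to the barrier. For the geometry, the forecaster expected C6-Cl1 to be clearly stretched at the saddle point and N7-C6 to be clearly longer there than in the product.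

Now the calculation. A neural network potential named OrbMol v2 gave both energies and geometries. The scale is gas-phase free energy (1 atm, 298 K, low modes treated after Grimme), from the separate molecules, except where stated.

The height of the barrier comes first. For that height the computation shows a barrier of 36.7 kcal/mol. The blind guess of 30.0 kcal/mol for the barrier came out 6.7 kcal/mol too low. The path was followed from one starting conformer.

The next question concerns the electrons at the saddle point. Wiberg bond orders and charges are from GFN2-xTB. The two changing bonds carry a bond order of 0.42 for N7-C6 in the transition structure and a bond order of 0.43 for C6-Cl1. The substrate has given up charge at the transition state, and the chloroacetamide has taken up charge at the saddle point.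

The lengths of the two bonds remain. The forming bond shows an N7-C6 length of 1.51 Å at the product end and an N7-C6 distance of 1.95 Å at the saddle point. The forecast of 2.02 Å for N7-C6 proved 0.07 Å too long. The bond to chlorine shows C6-Cl1 of length 1.79 Å at the path's reactant end and a C6-Cl1 distance of 2.38 Å in the transition state. The forecast of 2.38 Å for C6-Cl1 turned out right to the printed digit. The potential aims to copy ωB97M-V/def2-TZVPD.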